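A: In `C[C@H:4]1[CH:7]=[C:6](C(F)F)[CH2:1][N:3]=[N:8]1>>C/[CH:4]=[CH:7]\[C:6](C(F)F)=[CH2:1].[N:3]#[N:8]`, C4 carries a methyl group and a hydrogen and is bonded to N8, and C1 is a methylene bonded to N3.

B: What stands next to those two carbons?

A: C7 stands next to C4 and bears one hydrogen. C6 stands next to C1 and carries the difluoromethyl group. The double bond C7-C6 joins these two ring carbons.

B: And the ring as a whole?

A: The drawn ring has six members, in the sequence C4, C7, C6, C1, N3, N8, and it closes through the bond from N8 to C4. It holds two double bonds, C7-C6 and N3-N8, on opposite sides of the ring.

B: What must change to reach the products?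

A: The two ring bonds from carbon to nitrogen, C4-N8 and C1-N3, break in the same step. N3 and N8 leave as `[N:3]#[N:8]`, and N3-N8 rises to a triple bond.

B: What becomes of the four carbons left behind?

A: C4, C7, C6 and C1 remain joined as a chain. C4-C7 rises to a double bond, C6-C1 rises to a double bond, and C7-C6 drops to a single bond. That chain is the diene `C=C(/C=C\C)C(F)F`.

B: Does any new pair of atoms become bonded?

A: None does. Written with curly arrows, three electron pairs move round the drawn ring, and every bond that changes lies in that ring.

B: And the stereocentre at C4?

A: C4 is a stereocentre in `C[C@H:4]1[CH:7]=[C:6](C(F)F)[CH2:1][N:3]=[N:8]1` and an alkene carbon in `[CH2:1]=[C:6](/[CH:7]=[CH:4]\C)C(F)F`, and it keeps its methyl group. The difluoromethyl group stays on C6.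

B: How high is the barrier to this step?

A: No structure was relaxed in a solvent: each number there rests on single points at the gas-phase geometries and is set against the gas phase; energies are electronic, at B3LYP-D3(BJ)/def2-SVP, the barrier counted from the minimum at the reactant end of the path; 0.5 kcal/mol or less counts as about the same.

B: For this step the calculation gives a barrier of 12.7 kcal/mol in the gas phase.

A: The saddle point lies on the path from the ring `C[C@H]1C=C(C(F)F)CN=N1` to the diene and `N#N`.

B: For acetonitrile, the conductor-like model raises the barrier by 2.0 kcal/mol; SMD raises it by 2.8 kcal/mol.

A: For toluene, the conductor-like model raises the barrier by 1.1 kcal/mol; SMD raises it by 1.5 kcal/mol.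

B: Of the two solvents in the conductor-like model, acetonitrile gives the higher barrier, by 0.9 kcal/mol.

A: The difluoromethyl group on C6 is the one group in the ring that bears fluorine.

B: Charges are IAO charges.

A: The labelled atoms are C4, C7, C6, C1, N3 and N8, the ring atoms of `C[C@H:4]1[CH:7]=[C:6](C(F)F)[CH2:1][N:3]=[N:8]1`; at them C4-N8 and C1-N3 break, C4-C7 and C6-C1 rise to double bonds, N3-N8 rises to a triple bond, and C7-C6 drops to a single bond.

B: At the transition state the labelled atoms bear about as much charge, signs aside, as at the reactant end of the path. Of every 100 steps computed alike whose labelled atoms bear about as much charge, signs aside, at the transition state, acetonitrile in the conductor-like model lowers the barrier in 51, leaves it about the same in 33 and raises it in 16: this step is one of the 16 with the higher barrier; in SMD acetonitrile raises this step's barrier.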